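As drawn, `COc1cccc([C:2]#[N+:8][N-:5]/[CH:6]=[CH:1]/C)c1>>COc1cccc([C:2]2=[N:8][N:5]=[CH:6][C@@H:1]2C)c1` has a meta-methoxyphenyl group on C2 and, at the far end of the chain, a methyl group and a hydrogen on C1, with one hydrogen on C6.

The step drawn here, read from left to right, is a 1,5-electrocyclisation of an N-vinyl nitrile imine.

The open chain of the reactant runs from C2 through N8 and N5 to C6 and C1. C2 is joined to N8 by a triple bond, N8 carries a formal positive charge, and its neighbour N5 carries a formal negative charge. N5 bears the alkene unit, in which C6 is double-bonded to C1, and the methyl group on C1 stands trans to N5 across that double bond. The product is a neutral five-membered ring made up of C2, N8, N5, C6 and C1, with its two nitrogen atoms adjacent. C2-C1 is the new bond, and it closes this ring; no link between two atoms is lost. C6-C1 drops to a single bond, and N5-C6 rises to a double bond. C2-N8, triple on the reactant side, is drawn double on the product side. C1 is the one ring atom with four single bonds, and it is drawn as a stereocentre with a defined configuration.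

The geometries come from B3LYP-D3(BJ)/def2-SVP and stay the same at both levels; by reaction energy is meant the difference between the reactant and the product, each at its lowest located minimum; the comparison is of electronic energies in the gas phase. From B3LYP-D3(BJ)/def2-SVP to ωB97M-V/def2-TZVP this step's reaction energy goes from -37.0 kcal/mol to -49.7 kcal/mol; that is a shift of -12.7 kcal/mol. Among the 153 steps counted for this class, shifts run from -12.7 kcal/mol to -10.4 kcal/mol in eight cases of ten, with a median of -11.4 kcal/mol; this step is among those counted and lies at the lower end of that span. Given a further step of the class, the class's rule gives that step's reaction energy at ωB97M-V/def2-TZVP as the one at B3LYP-D3(BJ)/def2-SVP less 11.4 kcal/mol, give or take 1.3 kcal/mol, that span's farthest reach from its median; the margin tells how well the one level can stand in for the other in this class, not how accurate either is. This step by the rule: -37.0 kcal/mol less 11.4 kcal/mol comes to -48.4 kcal/mol; at ωB97M-V/def2-TZVP the calculation gives -49.7 kcal/mol, a gap of 1.3 kcal/mol, inside the margin; if the 11.4 kcal/mol is left out, the gap comes to 12.7 kcal/mol.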